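Bonds to make and break in `CC(C)(C)/[C:1](=[N:3]\C)[C:9](C)=[N+:5]=[N-:8]>>CC(C)(C)[c:1]1[n:3](C)[n:8][n:5][c:9]1C`: N3-N8 is the one to make, and none breaks outright. The step drawn here, read from left to right, is a ring closure of an alpha-diazoimine to a 1,2,3-triazole. The reactant `C/[N:3]=[C:1](/[C:9](C)=[N+:5]=[N-:8])C(C)(C)C` carries an open chain of five atoms, linked in the order N3, C1, C9, N5, N8. N3 is the imine nitrogen: it is double-bonded to C1 and bears a methyl group. C1 bears a tert-butyl group, and a single bond joins it to C9. C9 is the diazo carbon: it bears a methyl group and is double-bonded to N5. N5 carries a formal positive charge and N8, the terminal atom of the chain, a formal negative charge, with N5-N8 drawn as a double bond. The two ends of the chain, N3 and N8, are unbonded in the reactant. In the product `C[c:9]1[n:5][n:8][n:3](C)[c:1]1C(C)(C)C` the new N3-N8 bond closes a five-membered ring of N3, N8, N5, C9 and C1, and the formal charges are gone. In the same step C1-C9 rises to a double bond, and N3-C1 and C9-N5 each drop to a single bond. N3 now bears C1, N8 and its methyl group; N8, the former chain end, is a ring atom between N3 and N5. C1 keeps the tert-butyl group and C9 the methyl group. No atom is lost and no hydrogen moves. On geometries from B3LYP-D3(BJ)/def2-SVP throughout: electronic energies in the gas phase, with barriers from the reactant at its lowest located minimum. At B3LYP-D3(BJ)/def2-SVP this step's barrier is 8.4 kcal/mol, at B3LYP-D3(BJ)/def2-TZVP 8.5 kcal/mol: a move by +0.1 kcal/mol. The 64 steps of its class computed alike show +1.0 kcal/mol in the median for that change, eight of ten between +0.4 kcal/mol and +1.3 kcal/mol: this step lies under the lower end of that span. The barrier at B3LYP-D3(BJ)/def2-SVP with the class's median added came within 0.6 kcal/mol of the barrier at B3LYP-D3(BJ)/def2-TZVP in eight of ten or more of these steps: allow for as much on a next step of the class. On this step itself 8.4 kcal/mol with the median added gives 9.4 kcal/mol, 0.9 kcal/mol from the 8.5 kcal/mol at B3LYP-D3(BJ)/def2-TZVP: outside that allowance.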